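`O=C([CH:7]=[O:3])[CH:4]([C:9](=O)O)[NH2:6]`

Two carbons of the drawn reactant carry the reacting groups, and a ketone carbonyl stands between them: C4 bears an amino group, a carboxylic acid group and one hydrogen, while C7 is the carbon of an aldehyde group with O3 as its oxygen. The step as drawn is `O=C([CH:7]=[O:3])[CH:4]([C:9](=O)O)[NH2:6]>>[H]/[N:6]=[CH:4]/C(=O)[CH:7]([OH:3])[C:9](=O)O`. In this step, as in every member of its class, a carbon-carbon bond forms, a hydrogen-oxygen bond forms, a carbon-carbon bond breaks, a hydrogen-nitrogen bond breaks, a carbon-nitrogen single bond becomes a double bond and a carbon-oxygen double bond becomes a single bond; the members are steps that start from one molecule, all from a public data set and recomputed here. For the class it counts which bonds change and which of them share an atom, nothing else in the molecule; no member has more than 10 non-hydrogen atoms. N6 is the nitrogen of the amino group and holds H6, one of its two hydrogens. C9 is the carbon of the carboxylic acid group. C4 and C7 are both bonded to the ketone carbon, which carries no label and is not a reacting atom. C4-C9 breaks and C9-C7 forms, which takes the carboxylic acid group from C4 to C7, across the ketone carbon. N6-H6 breaks and O3-H6 forms, which hands H6 from the nitrogen to the aldehyde oxygen. C4-N6 rises to a double bond, and C7-O3 drops to a single bond. At the saddle point the reacting atoms C4, C9, C7, O3, H6 and N6 form a ring of six atoms. The product `[H]/[N:6]=[CH:4]/C(=O)[CH:7]([OH:3])[C:9](=O)O` is new in two places: C4, with one hydrogen, is the carbon of an imine whose nitrogen N6 bears one hydrogen, and C7 bears a hydroxyl group made of O3 and the former H6, a hydrogen and the carboxylic acid group. On geometries from B3LYP-D3(BJ)/def2-SVP throughout: electronic energies in the gas phase, with barriers from the minimum at the reactant end of the path. From B3LYP/def2-SVP to B3LYP-D3(BJ)/def2-SVP this step's barrier goes from 49.3 kcal/mol to 48.5 kcal/mol: by -0.8 kcal/mol. Of its class 60 steps are computed alike: for them that move has a median of -0.8 kcal/mol, and eight of ten lie between -2.0 kcal/mol and +0.3 kcal/mol: this step lies inside that span. Here the allowance outweighs the class's median move, -0.8 kcal/mol; what carries over to a next step computed alike is the barrier at B3LYP/def2-SVP plus the class's median, with an allowance of 1.2 kcal/mol, as an estimate of the barrier at B3LYP-D3(BJ)/def2-SVP: the sum lay that near in eight of ten or more of the steps counted. This step's own barriers, 49.3 kcal/mol at B3LYP/def2-SVP and 48.5 kcal/mol at B3LYP-D3(BJ)/def2-SVP, differ by 0.8 kcal/mol; the class's median added gives a sum of 48.5 kcal/mol, 0.0 kcal/mol away: within the allowance. This step is itself among the 60 steps counted.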